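Let us start with the groups around the reacting atoms, and here is the step as drawn: `FC(F)(F)c1cccc(-c2cc[c:8]([N+:6]#[C-:7])cc2)c1>>FC(F)(F)c1cccc(-c2cc[c:8]([C:7]#[N:6])cc2)c1`. As drawn, from left to right, this step is a rearrangement of an isocyanide to a nitrile.

Which atoms take part? Three of them: the ring carbon C8, the nitrogen N6 and the carbon C7. On the left you have `[C-:7]#[N+:6][c:8]1ccc(-c2cccc(C(F)(F)F)c2)cc1`, a biphenyl with an isocyano group on one ring and a trifluoromethyl group on the other. C8 carries no hydrogen, and its substituent is that isocyano group, attached through N6. A triple bond joins N6 to C7. N6 bears a formal positive charge and C7 a formal negative charge.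

What else stands near C8? Its two ring neighbours are carbons that each bear a hydrogen, and para to C8 sits the carbon that links this ring to the second ring. On that second ring, the trifluoromethyl group stands meta to the link.

On the right you have `[N:6]#[C:7][c:8]1ccc(-c2cccc(C(F)(F)F)c2)cc1`, a nitrile. C8 bears a cyano group, attached through C7, and a triple bond joins C7 to N6. Neither of these two atoms bears a formal charge.

How many neighbours does each atom have? On the left, N6 has two, C8 and C7, while C7 has one, N6. On the right, C7 has two, C8 and N6, while N6 has one, C7.

Which bond is new on the product side? C8-C7 forms. And which is gone? C8-N6 breaks.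

Each reaction energy is taken between the reactant and the product, each at its lowest located minimum; electronic energies in the gas phase are used throughout; the geometries come from B3LYP-D3(BJ)/def2-SVP and stay the same at both levels. The reaction energy of this step is -19.3 kcal/mol at B3LYP-D3(BJ)/def2-SVP, -19.7 kcal/mol at ωB97M-V/def2-TZVP: a shift of -0.4 kcal/mol. Within the class, over 192 counted steps, the same change of level shifts the reaction energy by -0.5 kcal/mol in the median, by -0.6 kcal/mol to -0.3 kcal/mol in eight of ten; among those counted, this step lies inside that span. For a further step of this class, take 0.5 kcal/mol off its reaction energy at B3LYP-D3(BJ)/def2-SVP to estimate the one at ωB97M-V/def2-TZVP; the margin is 0.2 kcal/mol, as far as that span reaches from the median; that margin is on the change of level alone. Worked on this step, -19.3 kcal/mol less 0.5 kcal/mol makes -19.8 kcal/mol; the calculation at ωB97M-V/def2-TZVP has -19.7 kcal/mol; 0.1 kcal/mol apart, inside the margin.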